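`COc1ccc([C:2]#[N+:7][CH2-:1])cc1.c1coc([C:4]#[CH:8])n1>>COc1ccc([C:2]2=[N:7][CH2:1][CH:8]=[C:4]2c2ncco2)cc1`

`CC(C)(C)[C:2]#[N+:7][CH2-:1].c1coc([C:4]#[CH:8])n1>>CC(C)(C)[C:2]1=[N:7][CH2:1][CH:8]=[C:4]1c1ncco1`

The two reactions drawn here belong to one class: read from left to right, each is a 1,3-dipolar cycloaddition of a nitrile ylide to an alkyne.

Same in both reactions: the alkyne partner, the reacting atoms and the bonds that change. The alkyne is terminal, with one hydrogen on C8 and an oxazole ring on C4. The oxazole is joined to C4 through its ring carbon between oxygen and nitrogen. In the ylide the chain runs C2, N7, C1: C1 is a methylene end with a formal negative charge, N7 has a formal positive charge, and C2 is triple-bonded to N7.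

Two bonds form, C2-C4 and C1-C8, and no bond breaks. C4-C8 drops to a double bond. The triple bond between the ylide's carbon and nitrogen also becomes a double bond.

The one change is the group on C2, so it sits directly on an atom that gains a bond. In the 4-methoxyphenyl member, C2 carries a benzene ring with a methoxy group para to C2. In the tert-butyl member, C2 carries a quaternary carbon with three methyl groups.

Each product contains a new five-membered ring with one nitrogen. Going round it, the atoms are C2, N7, C1, C8 and C4, with double bonds between C2 and N7 and between C8 and C4. C1 is now a ring methylene, and C4 keeps the oxazole.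

Either member's barrier starts from the separated molecules; gaps of 1.0 kcal/mol or less are left uncalled; no structure is optimised anew for either level: the geometries are those of B3LYP-D3(BJ)/def2-SVP; every barrier below is an electronic energy in the gas phase.

The 4-methoxyphenyl member comes to a barrier of 4.1 kcal/mol at M06-2X/def2-TZVP, the tert-butyl member to one of 2.9 kcal/mol: the tert-butyl member has the lower one, by 1.2 kcal/mol.

The barriers at ωB97M-V/def2-TZVP are 3.6 kcal/mol for the 4-methoxyphenyl member and 2.2 kcal/mol for the tert-butyl member; the tert-butyl member's is the lower by 1.4 kcal/mol.

Set against M06-2X/def2-TZVP, ωB97M-V/def2-TZVP moves the 4-methoxyphenyl member's barrier by -0.5 kcal/mol and the tert-butyl member's by -0.7 kcal/mol; the tert-butyl member's barrier less the 4-methoxyphenyl member's makes a gap of -1.2 kcal/mol before the change and of -1.4 kcal/mol after, a move of 0.2 kcal/mol.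

Among 173 counted pairs that 185 reactions of the class form, 0.4 kcal/mol is the median size of a barrier's move and 0.2 kcal/mol that of a gap's; eight of ten gaps move by 0.3 kcal/mol or less; where the gap is called at M06-2X/def2-TZVP, in 101 pairs, the order holds at ωB97M-V/def2-TZVP in 97, turns in none and is too close to call in 4; this pair is one of those counted.

Where a further pair of the class comes in, the gap at ωB97M-V/def2-TZVP is usually found within 0.3 kcal/mol of the gap at M06-2X/def2-TZVP; a barrier by itself moves by 0.4 kcal/mol in the median, at least twice as far as a gap (0.2 kcal/mol); the 0.3 kcal/mol comes from the spread of the gaps' moves and holds nothing of the error of either level.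

The gap of this pair moves by 0.2 kcal/mol, which lies within the 0.3 kcal/mol of eight in ten; the pair's order holds: the tert-butyl member has the lower barrier at M06-2X/def2-TZVP and at ωB97M-V/def2-TZVP.

How often such an estimate holds was counted on some computed cases of the class; for further cases it may hold less often.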